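`C[C@:1]1(c2ccc([N+](=O)[O-])cc2)[CH:8]=[CH:4][CH2:9][S:5]1(=O)=O>>C/[C:1](c1ccc([N+](=O)[O-])cc1)=[CH:8]\[CH:4]=[CH2:9].O=[S:5]=O`

`CC(C)C[C@@:1]1(C)[CH:8]=[CH:4][CH2:9][S:5]1(=O)=O>>CC(C)C/[C:1](C)=[CH:8]/[CH:4]=[CH2:9].O=[S:5]=O`

Taken from left to right as drawn, the one reaction is a cheletropic loss of sulfur dioxide from a 3-sulfolene to a diene and so is the other.

One group is swapped between the two structures: C1 carries a 4-nitrophenyl group in the 4-nitrophenyl member and an isobutyl group in the isobutyl member. Each left-hand side is a single molecule, a five-membered ring with a sulfonyl group in it. The ring atoms run C1, C8, C4, C9 and S5, with a double bond between C8 and C4, two oxygens on S5 and a methyl group on C1. Each right-hand side is two molecules: an open-chain diene with the carbon chain C1, C8, C4, C9, and sulfur dioxide, which holds S5 and its two oxygens.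

The bond changes are the same in both members. Two bonds break, C1-S5 and C9-S5, and S5 ends up with no bond to carbon. C1-C8 rises to a double bond, C4-C9 rises to a double bond, and C8-C4 drops to a single bond.

The changed group sits directly on C1, an atom whose bonds change, on both sides of each reaction. In the 4-nitrophenyl member the atom bonded to C1 is a carbon of a benzene ring, and the nitro group stands on the opposite carbon of that ring. In the isobutyl member the atom bonded to C1 is a methylene carbon, and next to it stands the branching carbon with its two methyl groups.

Only the kind of energy changes; level and medium stay B3LYP-D3(BJ)/def2-SVP and the gas phase; a difference of 1.0 kcal/mol or less is too close to call; above that, the lower reaction energy is the more negative or less positive one; either member's reaction energy is a difference between the separate, relaxed molecules of the two sides: right-hand side less left-hand side; the four numbers rest on the structures optimised at B3LYP-D3(BJ)/def2-SVP, on which the harmonic frequencies are computed at the same level; each free energy is that of ideal gases at 1 atm and 298.15 K; two product molecules have more free motion than the one reactant had, and only the free energy counts that gain of entropy.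

In electronic energy the reaction energy of the 4-nitrophenyl member is 5.2 kcal/mol and that of the isobutyl member 9.6 kcal/mol; the two differ by 4.4 kcal/mol, with the 4-nitrophenyl member the lower.

In free energy, -11.8 kcal/mol is computed as the reaction energy of the 4-nitrophenyl member, -8.9 kcal/mol as that of the isobutyl member; the two differ by 2.9 kcal/mol, with the 4-nitrophenyl member the lower.

The difference, the isobutyl member's reaction energy less the 4-nitrophenyl member's, is itself a reaction energy: that of a formal exchange, the isobutyl member's reaction run forwards and the 4-nitrophenyl member's run backwards.

The 4-nitrophenyl member's reaction energy shifts by -17.0 kcal/mol between electronic energy and free energy; the isobutyl member's shifts by -18.5 kcal/mol; the difference reads +4.4 kcal/mol in electronic energy and +2.9 kcal/mol in free energy and so changes by 1.5 kcal/mol.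

From 285 reactions of this class 365 pairs were formed and counted: a pair's difference changes by a median of 0.4 kcal/mol, against 16.4 kcal/mol for a reaction energy alone, both as sizes; in eight pairs out of ten the change is 0.8 kcal/mol or less; a lower member is named in electronic energy in 269 pairs; in free energy that member stays lower in 248, gives way in none, and the call is too close in 21; this pair is part of that count.

If a further pair from the class is to be judged, take the difference as it stands in electronic energy and use that value in free energy: eight pairs out of ten stay within 0.8 kcal/mol; in 248 of the 269 ranked pairs the lower member stays the same; for a single reaction energy the median shift is 16.4 kcal/mol, two times the difference's 0.4 kcal/mol or more; the counts compare one setting with the other and give no verdict on the harmonic treatment.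

For this pair the rule is off by 1.5 kcal/mol, a miss outside the 0.8 kcal/mol that covers eight pairs in ten; and the 4-nitrophenyl member keeps the lower reaction energy from electronic energy to free energy.

How often such an estimate holds was counted on some computed cases of the class; for further cases it may hold less often.

The electronic reaction energies are better taken from ωB97M-V/def2-TZVP, which on the same geometries gives +13.6 kcal/mol for the 4-nitrophenyl member and +15.9 kcal/mol for the isobutyl member. In free energy, by the same corrections as above, they become -3.4 kcal/mol for the 4-nitrophenyl member and -2.6 kcal/mol for the isobutyl member, so there the two reaction energies are too close to rank.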